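How does the ring come apart in `CC(C)c1ccccc1[C:10]1=[CH:3][C:5](=[O:1])[C:4](=[O:6])[O:9]1>>CC(C)c1ccccc1[C:10]([CH:3]=[C:5]=[O:1])=[O:9].[C-:4]#[O+:6]`, and how high is the barrier?

Two bonds have to break, O9-C4 and C4-C5, and none has to be made between atoms that start apart. Let us read that off the drawing. The reactant is a five-membered ring of C10, C3, C5, C4 and O9. C5 carries O1 and C4 carries O6, each as a carbonyl oxygen, C3 carries one hydrogen, and C10 carries a benzene ring with an isopropyl group on the neighbouring ring position.

Now count bonds at each atom. O9 sits in the ring between C4 and C10. With O9-C4 gone, O9 hangs on C10 alone, so O9-C10 rises to a double bond. C10 then has one bond too many, and C3-C10 drops to a single bond. C3 now needs a further bond, and C5-C3 rises to a double bond. C5 has lost C4 and keeps C3 and O1, which makes it the central carbon of a ketene. C4, with both of its ring bonds broken, has nothing left but O6, and C4-O6 ends as the triple bond of carbon monoxide.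

The organic product is therefore an open chain: the aryl group on the ketone carbon C10, then C3 with its hydrogen, then C5 and O1 as the ketene end. None of the bonds in the aryl group or its isopropyl branch changes. This is bookkeeping over the drawn structures, and it gives no order of events. One molecule goes in and two come out, all in the same step. So how high is that step?

Energies are electronic, at B3LYP-D3(BJ)/def2-SVP; the barrier is counted from the minimum at the reactant end of the path; each number in a solvent rests on single points at the gas-phase geometries and is set against the gas phase; 0.5 kcal/mol or less counts as about the same. The calculation finds a barrier of 27.7 kcal/mol in the gas phase. In acetonitrile the conductor-like model raises the barrier by 3.4 kcal/mol and SMD raises it by 4.5 kcal/mol. In toluene the conductor-like model raises the barrier by 1.8 kcal/mol and SMD raises it by 2.9 kcal/mol. In the conductor-like model the barrier comes out 1.6 kcal/mol higher in acetonitrile than in toluene. By charge is meant the IAO charge. The labelled atoms are C10, C3, C5, C4 and O9 of the ring and the oxygens O1 on C5 and O6 on C4; at them O9-C4 and C4-C5 break, O9-C10 and C5-C3 rise to double bonds, C3-C10 drops to a single bond and C4-O6 ends as a triple bond. At the transition state the labelled atoms bear about as much charge, signs aside, as at the reactant end of the path. In every 100 steps computed alike whose labelled atoms bear about as much charge, signs aside, at the transition state, acetonitrile in the conductor-like model lowers the barrier in 46, raises it in 18 and leaves it about the same in 36: this step belongs to the 18 with the higher barrier; in SMD acetonitrile raises this step's barrier.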